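`[CH2:9]=[N+:4]=[N-:5].CC(=O)c1ccc([C:3]#[CH:7])cc1>>CC(=O)c1ccc([C:3]2=[CH:7][N:5]=[N:4][CH2:9]2)cc1`

`[CH2:9]=[N+:4]=[N-:5].c1coc([C:3]#[CH:7])n1>>c1coc([C:3]2=[CH:7][N:5]=[N:4][CH2:9]2)n1`

The two reactions shown share their class: either one, taken from left to right as drawn, is a 1,3-dipolar cycloaddition of a diazo compound to an alkyne.

The 4-acetylphenyl member and the oxazol-2-yl member have the same diazo compound on the left-hand side: a chain of C9, N4 and N5, with a positive formal charge on N4 and a negative one on N5. Its partner there is an alkyne with a triple bond between C3 and C7, hydrogen on C7 and the varied group on C3. The right-hand side of each reaction holds one molecule, a ring of five atoms running C3, C7, N5, N4, C9 and back to C3. The new bonds are C9-C3 and N5-C7. C9-N4 drops to a single bond, and C3-C7 drops to a double bond; the formal charges on N4 and N5 are gone. The changed group stands on C3 on both sides, directly on an atom whose bonds change. In the 4-acetylphenyl member it is a benzene ring bonded to C3 through one ring carbon, with the acetyl group further off, on the ring carbon opposite. In the oxazol-2-yl member it is an oxazole ring bonded to C3 through the carbon that lies between the ring oxygen and the ring nitrogen.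

Right-hand side less left-hand side, taken between the separate, relaxed molecules of the two sides: that is either member's reaction energy; lower means more negative or less positive, and a lower member is named only where the two differ by more than 1.0 kcal/mol; the reaction energies compared are electronic ones, from the single level B3LYP-D3(BJ)/def2-SVP; the same structures, those optimised in the gas phase, are used in both media.

In the gas phase the 4-acetylphenyl member shows a reaction energy of -55.0 kcal/mol, the oxazol-2-yl member one of -60.2 kcal/mol; the oxazol-2-yl member's reaction energy is the lower of the two, by 5.2 kcal/mol.

In a conductor-like polarizable continuum model of acetonitrile the reaction energy of the 4-acetylphenyl member is -57.5 kcal/mol and that of the oxazol-2-yl member -60.9 kcal/mol; the two differ by 3.4 kcal/mol, with the oxazol-2-yl member the lower.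

The difference, the oxazol-2-yl member's reaction energy less the 4-acetylphenyl member's, is what a formal exchange would cost or give: the oxazol-2-yl member's reaction forwards together with the 4-acetylphenyl member's backwards.

From the gas phase to the conductor-like model of acetonitrile, -2.5 kcal/mol is the shift of the 4-acetylphenyl member's reaction energy and -0.7 kcal/mol that of the oxazol-2-yl member's; the difference reads -5.2 kcal/mol in the gas phase and -3.4 kcal/mol in the conductor-like model of acetonitrile and so changes by 1.8 kcal/mol.

For 329 pairs from 315 reactions of the class, signs aside, the median is 1.0 kcal/mol for a reaction energy's shift and 0.6 kcal/mol for a difference's change, and 1.6 kcal/mol bounds the change in eight pairs out of ten; a lower member is named in the gas phase in 261 pairs; in the conductor-like model of acetonitrile that member stays lower in 227, gives way in none, and the call is too close in 34; this pair is part of that count.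

Looking ahead to the next pair of this class, take the difference in the conductor-like model of acetonitrile to be its value in the gas phase: within 1.6 kcal/mol of that value eight times out of ten; the ranking is kept in 227 of 261 ranked pairs; one reaction energy alone shifts by 1.0 kcal/mol in the median, more than the 0.6 kcal/mol of a difference but short of double; what is measured is the change of medium, not the error of the continuum model.

This pair's own difference changes by 1.8 kcal/mol between the two settings, outside the rule's 1.6 kcal/mol; in the gas phase as in the conductor-like model of acetonitrile, the lower reaction energy belongs to the oxazol-2-yl member.

How often such an estimate holds was counted on some computed cases of the class; for further cases it may hold less often.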